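`COc1cc2c(cc1OC)nc(N1C[CH2:4][N:5]([C:3](=[O:1])[C:2](C)(C)C)[C@@H:6]3[C@H]1CCCC3)nc2N`

The rings come first: a benzene ring fused to a pyrimidine ring makes the quinazoline core, with a pair of methoxy groups on the benzene side and an amino group on the pyrimidine side. The pyrimidine carbon between the ring nitrogens bonds to a nitrogen of a piperazine ring, and that piperazine shares a carbon-carbon edge with a cyclohexane ring, C6 being one of the shared atoms: `COc1cc2c(cc1OC)nc(N1C[CH2:4][N:5]([C:3](=[O:1])[C:2](C)(C)C)[C@@H:6]3[C@H]1CCCC3)nc2N`

You asked what moves here. What happens here is a rotation about the bond from carbon to nitrogen of a tertiary amide. The other piperazine nitrogen, N5, carries the acyl group: C3 bears O1 and C2, and C2 is the centre of a tertiary butyl group. On N5 sit C4, a ring methylene, and C6, a ring-fusion methine. Hold the piperazine ring still in your mind and let the acyl group swing about C3-N5, with O1 and the tertiary butyl group travelling together.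

Which of C4 and C6 lies on the side of O1, and does that swap? Does N5 stay level or fold as the carbonyl swings, and how far does C3-N5 stretch? What does the turn cost, and does either form lie lower?

The source of geometries and energies is a neural network potential, OrbMol v2. C4 and C6 trade places: C4 is on the side of O1 in the starting form, C6 in the final form. The dihedral angle O1-C3-N5-C4 is about 5° in the starting form, 71° at the top of the barrier and about 175° in the final form. In the starting form the dihedral angle O1-C3-N5-C6 is about -175°, at the top of the barrier -60°, in the final form about -5°. At the top of the barrier both groups on N5 lean toward O1, one on each face of the carbonyl plane. The potential mimics ωB97M-V/def2-TZVPD. C3-N5 is 1.44 Å at the top of the barrier, against 1.37 Å in the starting form and 1.37 Å in the final form. The total of the bond angles around N5 is 360° in the starting form, about 340° at the top of the barrier and 360° in the final form. At the top of the barrier C3-O1 measures 1.21 Å; it is 1.22 Å in the starting form and 1.22 Å in the final form. In the starting form C3-C2 is 1.55 Å, at the top of the barrier 1.52 Å, in the final form 1.54 Å.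

Now for the cost of the turn. The measure is gas-phase electronic energy, from the first minimum, unless said otherwise. The path crosses a saddle point 12.5 kcal/mol above the start in electronic energy and carries 12.0 kcal/mol as the free energy of activation at 298 K (Grimme's treatment of low modes). The path began from one initial conformer. End minus start is 0.2 kcal/mol in electronic energy, too little to call one the lower. The free energy of the step at 298 K comes to 0.3 kcal/mol. Only one route over the top was traced. Only one of the two ways over the top was followed.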